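`C[Si](C)(C)[C@H:1]1[C:5](=O)[CH:8]=[C:2]1c1ncco1>>C[Si](C)(C)/[CH:1]=[C:2](\c1ncco1)[CH:8]=[C:5]=O`

`C[Si](C)(C)[C@H:1]1[C:5](=O)[CH:8]=[C:2]1Br>>C[Si](C)(C)/[CH:1]=[C:2](\Br)[CH:8]=[C:5]=O`

Read from left to right, both reactions drawn here are of one class: each is an electrocyclic ring opening of a cyclobutenone to a vinylketene.

The two reactants differ at one position: C2 carries an oxazol-2-yl group in the oxazol-2-yl member and a bromine atom in the bromo member. Nothing else differs between the two drawings. Each reactant has a four-membered carbon ring that runs from C1 through C5, C8 and C2 back to C1. C5 is the carbonyl carbon. C1 carries one hydrogen and a trimethylsilyl group. C8 carries one hydrogen and is joined to C2 by the ring double bond. In both reactions C5-C1 breaks, and the ring opens. No bond forms between atoms that were unbonded in the reactant. As drawn, C5-C8 rises to a double bond, C2-C1 rises to a double bond, and C8-C2 drops to a single bond. The varied group stands on C2, next to C1, which is one end of the broken bond. C2 belongs to two of the bonds whose order changes. Each product is an open chain: C5 is double-bonded to oxygen and to C8, and C8 is joined to the alkene carbon C2. That carbon carries the varied group and is double-bonded to C1, which keeps its hydrogen and its trimethylsilyl group.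

Which barrier is the lower is said only for gaps over 1.0 kcal/mol; every barrier below is an electronic energy in the gas phase; for either member a barrier is the height above the reactant at its lowest located minimum; both levels are asked on one set of geometries, optimised at B3LYP-D3(BJ)/def2-SVP.

At B3LYP/def2-SVP the barrier is 25.3 kcal/mol for the oxazol-2-yl member and 22.6 kcal/mol for the bromo member, a gap of 2.7 kcal/mol with the bromo member as the lower.

At B3LYP-D3(BJ)/def2-SVP the calculation gives 24.9 kcal/mol for the oxazol-2-yl member and 22.5 kcal/mol for the bromo member: the two lie 2.4 kcal/mol apart, and the bromo member has the lower barrier.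

Going from B3LYP/def2-SVP to B3LYP-D3(BJ)/def2-SVP, the barrier of the oxazol-2-yl member moves by -0.4 kcal/mol, that of the bromo member by -0.1 kcal/mol; the gap between the two, counted as the bromo member's barrier less the oxazol-2-yl member's, changes from -2.7 kcal/mol to -2.4 kcal/mol, by 0.3 kcal/mol.

Among 350 counted pairs that 307 reactions of the class form, the median size of a barrier's move is 0.6 kcal/mol, that of a gap's move 0.3 kcal/mol; 0.7 kcal/mol or less holds for eight of ten gaps; the order that is called at B3LYP/def2-SVP, in 221 pairs, stands at B3LYP-D3(BJ)/def2-SVP in 211, is turned round in none and is too close to call in 10; this pair is one of those counted.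

Should a further pair of this class come up, the gap at B3LYP-D3(BJ)/def2-SVP is estimated as the gap at B3LYP/def2-SVP, plus or minus 0.7 kcal/mol in eight cases of ten; against a gap's 0.3 kcal/mol, a barrier's own median move is 0.6 kcal/mol: twice as much or more; how true either level is lies outside these numbers.

This pair's own move of the gap, 0.3 kcal/mol, lies within the 0.7 kcal/mol of eight in ten; the bromo member has the lower barrier at B3LYP/def2-SVP and at B3LYP-D3(BJ)/def2-SVP alike: the order holds.

How often such an estimate holds was counted on some computed cases of the class; for further cases it may hold less often.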